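Two bonds to make in `Cl[C:9]1=[CH:5]C[CH:6]=[CH:4]1.COC(=O)[C:8](OC(C)=O)=[CH2:1]>>COC(=O)[C@:8]1(OC(C)=O)[C@@H:5]2C[C@@H:6]([CH:4]=[C:9]2Cl)[CH2:1]1`: C5-C8 and C6-C1. As drawn, from left to right, this step is a Diels-Alder reaction.

Reading the left side: `Cl[C:9]1=[CH:5]C[CH:6]=[CH:4]1` is a five-membered carbon ring with double bonds between C5 and C9 and between C4 and C6, chlorine on C9, and a methylene carbon linking C5 and C6. The partner `[CH2:1]=[C:8](OC(C)=O)C(=O)OC` has its double bond between C8 and C1, with an acetoxy group and the methoxycarbonyl group both on C8. Nothing is drawn as breaking outright. C5-C9, C4-C6 and C8-C1 each drop to a single bond, and C9-C4 rises to a double bond. In `COC(=O)[C@@:8]1(OC(C)=O)[CH2:1][C@@H:6]2[CH:4]=[C:9](Cl)[C@H:5]1C2`, C5 and C6 are linked through the old methylene carbon and also through C8 and C1, and chlorine still sits on C9.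

At the saddle point the reacting atoms form a ring of six atoms, and the arrangement is exo, with the C=O of the methoxycarbonyl group s-cis to the C8-C1 double bond. That saddle point and the minima on both sides were optimised at B3LYP-D3(BJ)/def2-SVP, and every other level here is a single point on those geometries. How high is the saddle point above the separated molecules? What does each other level give for it, and how far is each value from the one at the optimisation's own level? The same goes for the energy of the whole reaction.

Here the level is B3LYP-D3(BJ)/def2-SVP in the gas phase, energies are told in electronic energy and a barrier is measured from the separated molecules, save where something else is named. The starting value is a barrier that comes to 7.4 kcal/mol in electronic energy above the separated molecules at B3LYP-D3(BJ)/def2-SVP in the gas phase. Changing just the basis set gives a barrier that comes to 7.8 kcal/mol in electronic energy above the separated molecules at B3LYP-D3(BJ)/6-31G(d)//B3LYP-D3(BJ)/def2-SVP in the gas phase. With that basis set and another functional, the calculation has a barrier that comes to 11.5 kcal/mol in electronic energy above the separated molecules at M06-2X/6-31G(d)//B3LYP-D3(BJ)/def2-SVP in the gas phase. Back on the basis set of the optimisation, a third functional brings a barrier that comes to 5.0 kcal/mol in electronic energy above the separated molecules at PBE0-D3(BJ)/def2-SVP//B3LYP-D3(BJ)/def2-SVP in the gas phase. Last comes a barrier that comes to 16.4 kcal/mol in electronic energy above the separated molecules at ωB97M-V/def2-TZVP//B3LYP-D3(BJ)/def2-SVP in the gas phase, from a fourth functional with its own basis set.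

Now the whole reaction, in the same order. The starting point is a reaction energy of -32.9 kcal/mol in electronic energy between the separate, relaxed molecules of the two sides at B3LYP-D3(BJ)/def2-SVP in the gas phase. With the basis set changed, the calculation reaches a reaction energy of -32.6 kcal/mol in electronic energy between the separate, relaxed molecules of the two sides at B3LYP-D3(BJ)/6-31G(d)//B3LYP-D3(BJ)/def2-SVP in the gas phase. The next single point brings a reaction energy of -37.9 kcal/mol in electronic energy between the separate, relaxed molecules of the two sides at M06-2X/6-31G(d)//B3LYP-D3(BJ)/def2-SVP in the gas phase. The one after it has a reaction energy of -42.3 kcal/mol in electronic energy between the separate, relaxed molecules of the two sides at PBE0-D3(BJ)/def2-SVP//B3LYP-D3(BJ)/def2-SVP in the gas phase. For the last single point the figure is a reaction energy of -34.5 kcal/mol in electronic energy between the separate, relaxed molecules of the two sides at ωB97M-V/def2-TZVP//B3LYP-D3(BJ)/def2-SVP in the gas phase.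

Back to the barrier, each single point set against the starting value. Going from B3LYP-D3(BJ)/def2-SVP to B3LYP-D3(BJ)/6-31G(d)//B3LYP-D3(BJ)/def2-SVP, in electronic energy in the gas phase, moves the barrier, counted from the separated molecules, by 0.4 kcal/mol: the two values count as about the same. Next, going from B3LYP-D3(BJ)/def2-SVP to M06-2X/6-31G(d)//B3LYP-D3(BJ)/def2-SVP, in electronic energy in the gas phase, raises the barrier, counted from the separated molecules, by 4.1 kcal/mol. For the third single point, going from B3LYP-D3(BJ)/def2-SVP to PBE0-D3(BJ)/def2-SVP//B3LYP-D3(BJ)/def2-SVP, in electronic energy in the gas phase, lowers the barrier, counted from the separated molecules, by 2.4 kcal/mol. And for the last one, going from B3LYP-D3(BJ)/def2-SVP to ωB97M-V/def2-TZVP//B3LYP-D3(BJ)/def2-SVP, in electronic energy in the gas phase, raises the barrier, counted from the separated molecules, by 9.0 kcal/mol.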